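What do people mean by "the barrier" of this step, when one saddle point seems to carry several numbers?

Let us begin with the reaction as drawn: `CC[C:4](=[O:5])/[C:9](C(=O)C(F)(F)F)=[C:3](/C)[O:6][C:2](C)=O>>CC/[C:4]([O:5][C:2](C)=O)=[C:9](\C(=O)C(F)(F)F)[C:3](C)=[O:6]`. In the reactant, C2 is the carbonyl carbon of an acetyl group, and it sits on O6. O6 stands on C3, which also carries a methyl group and is doubly bonded to C9. C9 bears a trifluoroacetyl group and is joined to C4. C4 is a carbonyl carbon with an ethyl group, and its oxygen is O5.

Now read across the arrow. O5-C2 forms and O6-C2 breaks. C3-O6 rises to a double bond, and O5-C4 drops to a single bond. C4-C9 rises to a double bond, and C9-C3 drops to a single bond. The step drawn here, read from left to right, is a 1,5-shift of an acyl group between the two oxygens of an enol ester of a 1,3-dicarbonyl compound.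

Two questions are open. How high is the saddle point between these structures? And how does that height depend on where the count starts and on the method?

The level is ωB97M-V/def2-TZVP//B3LYP-D3(BJ)/def2-SVP in the gas phase and the energies are given in electronic energy, unless something else is named; a barrier is counted from the reactant at its lowest located minimum. On that footing, the step has a barrier in electronic energy above the reactant at its lowest located minimum at ωB97M-V/def2-TZVP//B3LYP-D3(BJ)/def2-SVP in the gas phase that comes to 13.0 kcal/mol.

Take the starting point next. The drawing has one molecule, so there are no two partners to separate. The path has a minimum at its reactant end, and that minimum is a starting point of its own. Counted from there, the step has a barrier in electronic energy above the minimum at the reactant end of the path at ωB97M-V/def2-TZVP//B3LYP-D3(BJ)/def2-SVP in the gas phase that comes to 11.9 kcal/mol.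

What happens when the method for the energy changes? Here are the levels side by side: on the geometries optimised at B3LYP-D3(BJ)/def2-SVP, the saddle point's and those of the minima on both sides, the barrier in electronic energy above the reactant at its lowest located minimum in the gas phase comes to 10.6 kcal/mol at B3LYP-D3(BJ)/def2-SVP, 10.0 kcal/mol at B3LYP/6-31G(d), 10.4 kcal/mol at PBE0-D3(BJ)/def2-SVP, 13.0 kcal/mol at ωB97X-D/def2-SVP and 13.0 kcal/mol at ωB97M-V/def2-TZVP. Each can then be set against the level that produced the geometries. In the first comparison, going from B3LYP-D3(BJ)/def2-SVP to B3LYP/6-31G(d)//B3LYP-D3(BJ)/def2-SVP, in electronic energy in the gas phase, moves the barrier, counted from the reactant at its lowest located minimum, by 0.6 kcal/mol, which counts as about the same. In the second, going from B3LYP-D3(BJ)/def2-SVP to PBE0-D3(BJ)/def2-SVP//B3LYP-D3(BJ)/def2-SVP, in electronic energy in the gas phase, moves the barrier, counted from the reactant at its lowest located minimum, by 0.2 kcal/mol, which counts as about the same. In the third, going from B3LYP-D3(BJ)/def2-SVP to ωB97X-D/def2-SVP//B3LYP-D3(BJ)/def2-SVP, in electronic energy in the gas phase, raises the barrier, counted from the reactant at its lowest located minimum, by 2.4 kcal/mol.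

Finally, where does the step lead? The step ends with a reaction energy of 1.3 kcal/mol in electronic energy between the minima at the two ends of the path at B3LYP-D3(BJ)/def2-SVP in the gas phase. The calculation also reports a reaction energy of 1.3 kcal/mol in electronic energy between the minima at the two ends of the path at ωB97M-V/def2-TZVP//B3LYP-D3(BJ)/def2-SVP in the gas phase.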